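Question: with the geometries held at one level of theory, how far does the barrier of the step below differ from level to level?

On the left of `FC(F)(F)[C:7]([CH:6]=[CH2:8])=[CH2:3].O=C1C=C(F)C(=O)[CH:2]=[CH:9]1>>O=C1C=C(F)C(=O)[C@@H:2]2[CH2:3][C:7](C(F)(F)F)=[CH:6][CH2:8][C@H:9]12` the trifluoromethyl group sits on C7, an inner carbon of the diene, and C7 also carries the methylene end C3. Its neighbour C6 carries the other methylene end, C8. The second molecule is a ring in which C2 and C9 are joined by a double bond, and each of these two carbons stands next to a carbonyl carbon. The fluorine stands on the ring's other double bond between carbons, on the carbon next to the carbonyl carbon that C2 is bonded to. Reading across the arrow, C8-C9 and C3-C2 are new bonds, so two bonds form and a new ring closes through C2, C3, C7, C6, C8 and C9. C6-C7 rises to a double bond, while C8-C6, C7-C3 and C9-C2 each drop to a single bond. As drawn, from left to right, this step is a Diels-Alder reaction.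

The saddle point and the minima on both sides were optimised at B3LYP-D3(BJ)/def2-SVP, and every other level here is a single point on those geometries. At the saddle point the reacting atoms form a ring of six atoms, and the transition state is exo. What happens to the barrier when those same geometries go to another level? What does each level give for the barrier itself, and for the reaction energy? Read every energy as electronic energy at B3LYP-D3(BJ)/def2-SVP in the gas phase unless the sentence names something else, and every barrier as measured from the separated molecules.

The shifts come in turn, each counted from the level of the optimisation, with the two basis sets of one name side by side. First, from B3LYP-D3(BJ)/def2-SVP to B3LYP/def2-SVP//B3LYP-D3(BJ)/def2-SVP the barrier, counted from the separated molecules, rises by 10.8 kcal/mol; both barriers are in electronic energy in the gas phase. Next, from B3LYP-D3(BJ)/def2-SVP to ωB97X-D/def2-SVP//B3LYP-D3(BJ)/def2-SVP the barrier, counted from the separated molecules, rises by 4.2 kcal/mol; both barriers are in electronic energy in the gas phase. Then, on the same geometries, from B3LYP-D3(BJ)/def2-SVP to ωB97X-D/6-311+G(d,p)//B3LYP-D3(BJ)/def2-SVP the barrier, counted from the separated molecules, rises by 5.6 kcal/mol; both barriers are in electronic energy in the gas phase. Finally, from B3LYP-D3(BJ)/def2-SVP to M06-2X/6-311+G(d,p)//B3LYP-D3(BJ)/def2-SVP the barrier, counted from the separated molecules, rises by 4.3 kcal/mol; both barriers are in electronic energy in the gas phase.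

The barriers themselves stand in the same order. The optimised structures start the series with a barrier of 8.2 kcal/mol at B3LYP-D3(BJ)/def2-SVP in the gas phase, in electronic energy, above the separated molecules. The first single point gives a barrier of 19.0 kcal/mol at B3LYP/def2-SVP//B3LYP-D3(BJ)/def2-SVP in the gas phase, in electronic energy, above the separated molecules. The second brings a barrier of 12.4 kcal/mol at ωB97X-D/def2-SVP//B3LYP-D3(BJ)/def2-SVP in the gas phase, in electronic energy, above the separated molecules. Next in the series comes a barrier of 13.8 kcal/mol at ωB97X-D/6-311+G(d,p)//B3LYP-D3(BJ)/def2-SVP in the gas phase, in electronic energy, above the separated molecules. The series closes with a barrier of 12.5 kcal/mol at M06-2X/6-311+G(d,p)//B3LYP-D3(BJ)/def2-SVP in the gas phase, in electronic energy, above the separated molecules.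

Now the reaction energies, taken in the same order. The optimised minima give a reaction energy of -46.9 kcal/mol at B3LYP-D3(BJ)/def2-SVP in the gas phase, in electronic energy, between the separate, relaxed molecules of the two sides. The first single point gives a reaction energy of -37.8 kcal/mol at B3LYP/def2-SVP//B3LYP-D3(BJ)/def2-SVP in the gas phase, in electronic energy, between the separate, relaxed molecules of the two sides. The second brings a reaction energy of -55.9 kcal/mol at ωB97X-D/def2-SVP//B3LYP-D3(BJ)/def2-SVP in the gas phase, in electronic energy, between the separate, relaxed molecules of the two sides. Next comes a reaction energy of -50.2 kcal/mol at ωB97X-D/6-311+G(d,p)//B3LYP-D3(BJ)/def2-SVP in the gas phase, in electronic energy, between the separate, relaxed molecules of the two sides. The series closes with a reaction energy of -48.1 kcal/mol at M06-2X/6-311+G(d,p)//B3LYP-D3(BJ)/def2-SVP in the gas phase, in electronic energy, between the separate, relaxed molecules of the two sides.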